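The bonds to be made in `Fc1cc(F)cc([C:9]#[N+:4][S-:2])c1.FC(F)(F)[C:6]#[CH:8]>>Fc1cc(F)cc(-[c:9]2[n:4][s:2][cH:8][c:6]2C(F)(F)F)c1` are C9-C6 and S2-C8, while C9-N4 and C6-C8 stay in place at reduced order. The step drawn here, read from left to right, is a 1,3-dipolar cycloaddition of a nitrile sulfide to an alkyne.

The reacting chain of the nitrile sulfide runs from the carbon C9 through the nitrogen N4 to the terminal sulfur S2. C9 and N4 are joined by a triple bond as drawn. N4 carries a formal positive charge and S2 a formal negative charge, and the molecule as a whole is neutral. N4 and S2 bear no further substituent. On its other side C9 bears a phenyl ring, and that six-membered ring has a fluorine atom at each of the two positions meta to C9. Neither fluorine atom is among the reacting atoms.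

The partner is a terminal alkyne, with C6 and C8 joined by a triple bond as drawn. C6 bears a trifluoromethyl group, and C8 bears a hydrogen atom. The two ends of the chain are C9 and S2, and the two alkyne carbons are C6 and C8. As drawn, the carbon end C9 pairs with C6, the carbon bearing the trifluoromethyl group, and the sulfur end S2 pairs with C8, the carbon bearing the hydrogen atom.

The product holds a new five-membered ring of S2, N4, C9, C6 and C8, an isothiazole, and the formal charges of the nitrile sulfide are gone. In this ring C9 bears the difluorophenyl group, C6 the trifluoromethyl group and C8 its hydrogen atom.

Geometries from B3LYP-D3(BJ)/def2-SVP; on them electronic energies in the gas phase, barriers from the separated molecules. This step's barrier reads 11.1 kcal/mol at B3LYP/def2-SVP and 3.3 kcal/mol at B3LYP-D3(BJ)/def2-SVP, a move by -7.8 kcal/mol. Eight of ten of the 298 steps of its class computed alike show a move between -10.0 kcal/mol and -6.1 kcal/mol, with a median of -8.1 kcal/mol: this step lies inside that span. What to allow for on a next step of this class computed alike: 2.0 kcal/mol around the barrier at B3LYP/def2-SVP with the class's median added, as in eight of ten or more of these steps. For this step too the sum came within the allowance: 3.0 kcal/mol, 0.3 kcal/mol from its barrier at B3LYP-D3(BJ)/def2-SVP.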